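`C[C:8](=[O:1])[C:4](C)=[C:7]=N`

You have four bonds to watch here, C7-O1, C4-C7, C8-C4 and C8-O1, and you read them off this reaction: `C[C:8](=[O:1])[C:4](C)=[C:7]=N>>[H]/N=[C:7]1/[O:1][C:8](C)=[C:4]1C`. In this step a carbon-oxygen bond forms, a carbon-carbon single bond becomes a double bond, a carbon-carbon double bond becomes a single bond and a carbon-oxygen double bond becomes a single bond; the steps of its class, steps that start from one molecule, taken from a public data set and computed anew, all share this pattern of bonds between the same elements. Membership goes by the changing bonds and by which of them share an atom, not by what else the molecule bears; the largest member has 9 non-hydrogen atoms.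

What are you looking at on the left? An open chain. C8 is a ketone carbon: it carries a methyl group, a double bond to O1 and a single bond to C4. C4 carries a second methyl group and a double bond to C7. And C7? It is the middle carbon of two adjacent double bonds, one to C4 and one to a nitrogen, and that nitrogen carries one hydrogen.

Where does O1 find its new partner? At C7: C7-O1 forms, and this new bond closes a ring. C4-C7 drops to a single bond, C8-C4 rises to a double bond, and C8-O1 drops to a single bond. What is new on the right? A four-membered ring with an oxygen in it, and C7 in that ring as an imine carbon that bears O1 and C4.

Geometries from B3LYP-D3(BJ)/def2-SVP; on them electronic energies in the gas phase, barriers from the minimum at the reactant end of the path. The barrier of this step: 29.7 kcal/mol at M06-2X/def2-TZVP; 27.3 kcal/mol at ωB97M-V/def2-TZVP; the move, -2.4 kcal/mol. For that change the class's median is -2.5 kcal/mol over 123 steps computed alike; eight of ten lie between -3.0 kcal/mol and -2.0 kcal/mol; this step lies inside that span. For a next step of this class computed alike: add the class's median to the barrier at M06-2X/def2-TZVP and allow for 0.5 kcal/mol: in eight of ten or more of these steps the sum lay that near the barrier at ωB97M-V/def2-TZVP. Left as it stands, this step's 29.7 kcal/mol at M06-2X/def2-TZVP lies 2.4 kcal/mol from its barrier at ωB97M-V/def2-TZVP; once the median is added the distance is 0.1 kcal/mol (the sum: 27.2 kcal/mol): within the allowance. This step belongs to the 123 steps counted.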